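In `COC(=O)O[C:5](/[CH:8]=[N:9]/C)=[N+:6]=[N-:3]>>COC(=O)O[c:5]1[cH:8][n:9](C)[n:3][n:6]1`, the bond to be made is N9-N3, and the drawn structures show no bond to be broken outright; N6-N3, N9-C8 and C8-C5 remain between the same atoms as their computed bond orders change. The step drawn here, read from left to right, is a ring closure of an alpha-diazoimine to a 1,2,3-triazole. The reactant, `C/[N:9]=[CH:8]/[C:5](=[N+:6]=[N-:3])OC(=O)OC`, holds the reacting atoms in an open chain, in the sequence N3, N6, C5, C8, N9. Its diazo group occupies the first three positions of that chain: N3 is the terminal nitrogen, with a formal negative charge, and N6 is the central nitrogen, with a formal positive charge and double bonds to both N3 and C5. C5 is the diazo carbon. Besides N6 and C8, it bears the oxygen of a methyl carbonate group. C8 carries one hydrogen and is joined to N9 by the double bond of the imine. N9 carries a methyl group. N3 and N9 stand at the two ends of the chain, so the new N9-N3 bond closes a ring. The product, `COC(=O)O[c:5]1[cH:8][n:9](C)[n:3][n:6]1`, contains a five-membered ring of two carbons and three nitrogens, and its drawing has no formal charges. In this ring, N9 bears its methyl group and is bonded to both C8 and N3. C8-C5, a single bond in the chain, gains double-bond character. C5 retains the methyl carbonate group, and C8 retains its hydrogen. Electronic energies in the gas phase, barriers from the reactant at its lowest located minimum; both levels on geometries from B3LYP-D3(BJ)/def2-SVP. This step's barrier is 9.6 kcal/mol at M06-2X/def2-TZVP and 8.0 kcal/mol at ωB97M-V/def2-TZVP: it moves by -1.6 kcal/mol. In its class, 65 steps computed alike, the same change comes to -2.4 kcal/mol in the median and to between -3.0 kcal/mol and -1.9 kcal/mol in eight of ten: this step lies over the upper end of that span. For a next step of this class computed alike: add the class's median to the barrier at M06-2X/def2-TZVP and allow for 0.6 kcal/mol: in eight of ten or more of these steps the sum lay that near the barrier at ωB97M-V/def2-TZVP. On this step itself 9.6 kcal/mol with the median added gives 7.2 kcal/mol, 0.8 kcal/mol from the 8.0 kcal/mol at ωB97M-V/def2-TZVP: outside that allowance; without the median added the miss is 1.6 kcal/mol; this step is one of the 65 steps counted.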